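An isopropoxy group and a ketone carbonyl sit at the reacting atoms of `CC(C)O[C@@H:8]1[CH2:5][C:3](=O)[CH2:9]1>>CC(C)O[CH:8]=[CH2:9].O=[C:3]=[CH2:5]`.

As drawn, from left to right, this step is a [2+2] cycloreversion of a cyclobutanone to a ketene and an alkene.

What is the reactant, atom by atom? In `CC(C)O[CH:8]1[CH2:5][C:3](=O)[CH2:9]1`, the ring has four carbons, joined in the order C3, C5, C8, C9 and back to C3. C3 is the carbonyl carbon: it carries a double bond to an oxygen outside the ring and has no hydrogen. C5 and C9 are the two methylene groups on either side of C3, each with two hydrogens. C8 lies across the ring from C3 and bears one hydrogen and the oxygen of the isopropoxy group. The two methyl groups of that substituent stand on its central carbon, which is joined to the ring only through the oxygen.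

Which bonds of the ring break? C5-C8 breaks, and C9-C3 breaks. These two ring bonds share no atom. Each of the four ring carbons loses one ring neighbour, and the ring opens into two pieces, one holding C3 and C5, the other holding C8 and C9. Between atoms that were apart in the reactant, no new bond appears.

What is new in the two products? In `CC(C)O[CH:8]=[CH2:9]`, C8-C9 gains double-bond character, and C9 is now a terminal methylene group. In `O=[C:3]=[CH2:5]`, C5-C3 gains double-bond character. C3 now bears two double bonds, one to oxygen and one to C5, and C5 is a terminal methylene group.

Which bonds are drawn alike on both sides? Both carbon-oxygen bonds at C3 and C8, and every bond of the isopropyl group.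

Counted from the reactant at its lowest located minimum; in this class one molecule passes through the saddle point; all at B3LYP-D3(BJ)/def2-SVP in the gas phase, the geometries and harmonic frequencies too.

Vibrations keep half a quantum each even at absolute zero: the zero-point energy; its change on the way to the saddle point goes into the barrier.

This reaction's barrier: 37.8 kcal/mol in electronic energy, 36.1 kcal/mol with zero-point energy; the correction is -1.7 kcal/mol.

Over 44 counted reactions of the class: a median of -2.2 kcal/mol, -2.6 kcal/mol to -2.0 kcal/mol for four in five.

Among these reactions a correction of -2.2 kcal/mol brought the electronic barrier to the one with zero-point energy, within a margin of 0.4 kcal/mol, in at least four cases in five.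

Here: 35.6 kcal/mol with the median correction, 36.1 kcal/mol by the calculation: 0.5 kcal/mol apart, outside the margin.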